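`O=[N+:9]([O-])[C:7]1([C:4](=[O:5])[O-:2])CC(C(F)F)(C(F)F)C1`

One bond is drawn to break, C4-C7, and no bond is drawn to form: `O=[N+:9]([O-])[C:7]1([C:4](=[O:5])[O-:2])CC(C(F)F)(C(F)F)C1>>[O:5]=[C:4]=[O:2].[O-][N+:9]([O-])=[C:7]1CC(C(F)F)(C(F)F)C1`.

The step drawn here, read from left to right, is a loss of carbon dioxide from a nitroacetate anion.

In the reactant, C7 carries the nitro group and the carboxylate group. The four-membered ring holds two difluoromethyl groups on a single carbon. C4-C7 breaks, O2-C4 rises to a double bond, C7-N9 rises to a double bond, and the double bond from N9 to oxygen drops to a single bond, all in the same step. The carbon dioxide holds C4, O2 and O5, and C7 stays in the ring.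

How high is the saddle point of this step, and which of its numbers is meant by "the barrier"? The setting, unless another is named: electronic energy, ωB97M-V/def2-TZVP//B3LYP-D3(BJ)/ma-def2-SVP (with p functions on hydrogen), a conductor-like polarizable continuum model of water, with a barrier measured from the reactant at its lowest located minimum; the geometries were optimised in that medium too. The calculation finds a barrier of 18.4 kcal/mol at ωB97M-V/def2-TZVP//B3LYP-D3(BJ)/ma-def2-SVP (with p functions on hydrogen) in a conductor-like polarizable continuum model of water, in electronic energy, above the reactant at its lowest located minimum.

What becomes of that number as the bare electronic energy gives way to other kinds of energy? Zero-point energy comes in next, and the step shows a barrier of 16.3 kcal/mol at ωB97M-V/def2-TZVP//B3LYP-D3(BJ)/ma-def2-SVP (with p functions on hydrogen) in a conductor-like polarizable continuum model of water, in electronic energy with zero-point energy, above the reactant at its lowest located minimum. At B3LYP-D3(BJ)/ma-def2-SVP (with p functions on hydrogen) in a conductor-like polarizable continuum model of water, electronic energy with zero-point energy in place of electronic energy lowers the barrier, counted from the reactant at its lowest located minimum, by 2.1 kcal/mol.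

The enthalpy of activation is the enthalpy of the saddle point minus the enthalpy of the reactant. For this quantity, the step shows a barrier of 16.6 kcal/mol at ωB97M-V/def2-TZVP//B3LYP-D3(BJ)/ma-def2-SVP (with p functions on hydrogen) in a conductor-like polarizable continuum model of water, in enthalpy, above the reactant at its lowest located minimum. At B3LYP-D3(BJ)/ma-def2-SVP (with p functions on hydrogen) in a conductor-like polarizable continuum model of water, enthalpy in place of electronic energy lowers the barrier, counted from the reactant at its lowest located minimum, by 1.8 kcal/mol.

And the free energy with harmonic modes? Here the step has a barrier of 16.1 kcal/mol at ωB97M-V/def2-TZVP//B3LYP-D3(BJ)/ma-def2-SVP (with p functions on hydrogen) in a conductor-like polarizable continuum model of water, in free energy (harmonic, 1 atm), above the reactant at its lowest located minimum.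

Does the treatment of low modes move it? With that treatment, the step has a barrier of 16.0 kcal/mol at ωB97M-V/def2-TZVP//B3LYP-D3(BJ)/ma-def2-SVP (with p functions on hydrogen) in a conductor-like polarizable continuum model of water, in free energy (low modes after Grimme, 1 atm), above the reactant at its lowest located minimum.

Does the standard state move it? Passing to the molar standard state, the harmonic treatment yields a barrier of 16.1 kcal/mol at ωB97M-V/def2-TZVP//B3LYP-D3(BJ)/ma-def2-SVP (with p functions on hydrogen) in a conductor-like polarizable continuum model of water, in free energy (harmonic, 1 M), above the reactant at its lowest located minimum. The low-mode treatment yields a barrier of 16.0 kcal/mol at ωB97M-V/def2-TZVP//B3LYP-D3(BJ)/ma-def2-SVP (with p functions on hydrogen) in a conductor-like polarizable continuum model of water, in free energy (low modes after Grimme, 1 M), above the reactant at its lowest located minimum.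

What do other levels of theory give on the same structures? The barrier in electronic energy above the reactant at its lowest located minimum in a conductor-like polarizable continuum model of water, always with the saddle point and the minima on both sides as optimised at B3LYP-D3(BJ)/ma-def2-SVP (with p functions on hydrogen), comes to 14.9 kcal/mol at B3LYP-D3(BJ)/ma-def2-SVP (with p functions on hydrogen), 12.7 kcal/mol at B3LYP-D3(BJ)/def2-TZVP, 16.5 kcal/mol at M06-2X/def2-TZVP and 18.4 kcal/mol at ωB97M-V/def2-TZVP.

And the surrounding medium? Going from the gas phase to a conductor-like polarizable continuum model of dichloromethane at B3LYP-D3(BJ)/ma-def2-SVP (with p functions on hydrogen), both on the geometries optimised in a conductor-like polarizable continuum model of water, in electronic energy, moves the barrier, counted from the reactant at its lowest located minimum, by 0.4 kcal/mol: the two values count as about the same. Next in the series, going from the gas phase to a conductor-like polarizable continuum model of acetonitrile at B3LYP-D3(BJ)/ma-def2-SVP (with p functions on hydrogen), both on the geometries optimised in a conductor-like polarizable continuum model of water, in electronic energy, moves the barrier, counted from the reactant at its lowest located minimum, by 0.6 kcal/mol: the two values count as about the same. Last, going from the gas phase to a conductor-like polarizable continuum model of water at B3LYP-D3(BJ)/ma-def2-SVP (with p functions on hydrogen), both on the geometries optimised in a conductor-like polarizable continuum model of water, in electronic energy, moves the barrier, counted from the reactant at its lowest located minimum, by 0.6 kcal/mol: the two values count as about the same.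

Where does the step lead, once carbon dioxide and the ring product have formed? The step carries a reaction energy of 9.5 kcal/mol at B3LYP-D3(BJ)/ma-def2-SVP (with p functions on hydrogen) in a conductor-like polarizable continuum model of water, in electronic energy, between the minima at the two ends of the path. It also carries a reaction energy of 11.2 kcal/mol at ωB97M-V/def2-TZVP//B3LYP-D3(BJ)/ma-def2-SVP (with p functions on hydrogen) in a conductor-like polarizable continuum model of water, in electronic energy, between the minima at the two ends of the path.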